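`Br[C:7]([CH:9]=[CH2:4])=[CH2:5].C[N:3]=[O:2]`

A bromine atom sits on C7, next to the reacting carbon C5, and a methyl group sits on the reacting nitrogen N3 in `Br[C:7]([CH:9]=[CH2:4])=[CH2:5].C[N:3]=[O:2]>>C[N:3]1[CH2:4][CH:9]=[C:7](Br)[CH2:5][O:2]1`. The step drawn here, read from left to right, is a hetero-Diels-Alder reaction of a diene with a heterodienophile. The diene `[CH2:4]=[CH:9][C:7](=[CH2:5])Br` is a chain of four carbons, C4, C9, C7 and C5, with double bonds C4-C9 and C7-C5. C4 and C5 are its methylene ends, each with two hydrogens, and C9 carries one hydrogen. The heterodienophile `C[N:3]=[O:2]` is nitrosomethane, with a double bond N3-O2 and no substituent on O2. The product `C[N:3]1[CH2:4][CH:9]=[C:7](Br)[CH2:5][O:2]1` is a six-membered ring of N3, C4, C9, C7, C5 and O2. New on the product side are C4-N3, which joins nitrogen to the methylene end beside C9, and C5-O2, which joins oxygen to the methylene end beside C7. C4-C9, C7-C5 and N3-O2 each drop to a single bond, and C9-C7 rises to a double bond. One set of geometries, optimised at B3LYP-D3(BJ)/def2-SVP, serves both levels; the energies are electronic, in the gas phase; each reaction energy is taken between the separate, relaxed molecules of the two sides. From B3LYP-D3(BJ)/def2-SVP to B3LYP-D3(BJ)/def2-TZVP this step's reaction energy goes from -37.4 kcal/mol to -30.2 kcal/mol; the shift is +7.2 kcal/mol. In this class, with 648 steps counted, the shift has its median at +6.6 kcal/mol; +4.2 kcal/mol to +7.8 kcal/mol holds eight of ten; among those counted, this step lies inside that span. Given a further step of the class, add 6.6 kcal/mol to the value at B3LYP-D3(BJ)/def2-SVP, and the result estimates that step's reaction energy at B3LYP-D3(BJ)/def2-TZVP, give or take 2.4 kcal/mol, as far as that span reaches from the median; it is the shift's spread that the margin measures: how near either level comes to the true value is another matter. Worked on this step, -37.4 kcal/mol plus 6.6 kcal/mol makes -30.8 kcal/mol; the value computed at B3LYP-D3(BJ)/def2-TZVP is -30.2 kcal/mol; the two values lie 0.6 kcal/mol apart, inside the margin.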